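`C/[N:1]=[CH:5]/[CH:3]=[C:7](/C)O`

Which bonds have to be made and broken, and which change their order, among N1, C5, C3 and C7 in the step `C/[N:1]=[CH:5]/[CH:3]=[C:7](/C)O>>C[N:1]1[C:7](C)(O)[CH:3]=[CH:5]1`? Its class: steps of two public data sets, computed anew, in which bonds between the same elements form, break and change their order in the same pattern. One bond has to be made, C7-N1. The other three, C7-C3, C5-C3 and C5-N1, change their order, and nothing has to be broken outright.

The reactant is a neutral open chain with no formal charge, and its four reacting atoms stand in the sequence N1, C5, C3, C7. N1 carries a methyl group and is doubly bonded to C5, as the nitrogen of an imine. C5 carries one hydrogen and is singly bonded to C3, which also carries one hydrogen. C3 is doubly bonded to C7, and C7 carries a methyl group and a hydroxyl group. This end of the chain is an enol.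

The two ends of the chain, N1 and C7, are the atoms that become bonded to each other. C7-N1 forms between them. C7-C3 drops to a single bond, C5-C3 rises to a double bond and C5-N1 drops to a single bond, all in the same step. No hydrogen changes its atom, and the hydroxyl group stays on C7. The reacting atoms form a ring of four atoms at the saddle point.

The product, `C[N:1]1[CH:5]=[CH:3][C:7]1(C)O`, holds a four-membered ring of N1, C5, C3 and C7 as drawn. C7 in it bears four single bonds, to N1, C3, its methyl group and its hydroxyl group, and N1 bears three, to C7, C5 and its methyl group.

Barriers from the minimum at the reactant end of the path, in electronic energy, in the gas phase, on geometries optimised at B3LYP-D3(BJ)/def2-SVP. This step's barrier is 60.1 kcal/mol at B3LYP/def2-SVP and 59.4 kcal/mol at B3LYP-D3(BJ)/def2-SVP: it moves by -0.7 kcal/mol. The class's own record, 261 steps computed alike: a median move of -0.1 kcal/mol, eight of ten from -0.7 kcal/mol to +0.4 kcal/mol: this step lies at the lower edge of that span. A small median move, -0.1 kcal/mol: what counts on a next step of this class computed alike is the allowance, 0.6 kcal/mol around the barrier at B3LYP/def2-SVP with the median added: it held in eight of ten or more of these steps. For this step too the sum came within the allowance: 60.0 kcal/mol, 0.6 kcal/mol from its barrier at B3LYP-D3(BJ)/def2-SVP; taken as it is, the barrier at B3LYP/def2-SVP misses that at B3LYP-D3(BJ)/def2-SVP by 0.7 kcal/mol; this step is itself among the 261 steps counted.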